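`CCC[C:5]1=[CH:7][C@@H:1](C)[S:3](=O)(=O)[CH2:9]1`

The two bonds that have to break are C1-S3 and C9-S3, drawn here for the propyl member: `CCC[C:5]1=[CH:7][C@@H:1](C)[S:3](=O)(=O)[CH2:9]1>>CCC[C:5](/[CH:7]=[CH:1]/C)=[CH2:9].O=[S:3]=O`. Sulfur dioxide leaves the five-membered ring. C1-C7 rises to a double bond, C5-C9 rises to a double bond, and C7-C5 drops to a single bond. The second member of the pair differs in one group only, with a trimethylsiloxy group in place of the propyl group on C5: `C[C@@H:1]1[CH:7]=[C:5](O[Si](C)(C)C)[CH2:9][S:3]1(=O)=O`. C5 holds neither of the breaking bonds. It stands next to C9, one end of C9-S3, and two bonds from C1 by way of C7. Two questions are open. How high is the barrier with each group? And does a change at C5 reach C9-S3, C1-S3, both or neither?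

For the energies, unless something else is named, barriers are counted from the reactant at its lowest located minimum and given in electronic energy, in the gas phase, at ωB97M-V/def2-TZVP//B3LYP-D3(BJ)/def2-SVP. In the calculation, going from the trimethylsiloxy member to the propyl member raises the barrier in electronic energy above the reactant at its lowest located minimum at ωB97M-V/def2-TZVP//B3LYP-D3(BJ)/def2-SVP in the gas phase by 3.9 kcal/mol, from 29.4 kcal/mol to 33.3 kcal/mol. Beside that stands the comparison at the level of the geometries: the barrier in electronic energy above the reactant at its lowest located minimum at B3LYP-D3(BJ)/def2-SVP in the gas phase for the propyl member, 19.5 kcal/mol, is higher than that for the trimethylsiloxy member, 15.1 kcal/mol.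

What do the two saddle points look like? Throughout, charges are IAO charges and bond orders are Wiberg bond orders in the IAO basis, at B3LYP-D3(BJ)/def2-SVP. The group sits next to C9, and the bond to ask about next is C9-S3. How long is it at each saddle point? Here, C9-S3 at the transition state of the trimethylsiloxy member, 2.05 Å, is shorter than that bond at the transition state of the propyl member, 2.14 Å. Then comes C1-S3, at the other carbon that parts from sulfur: C1-S3 at the transition state of the propyl member, 2.48 Å, is longer than that bond at the transition state of the trimethylsiloxy member, 2.43 Å.

Within each member, which of the two bonds has come further? Taking the members in turn, C9-S3 at the transition state of the propyl member, 2.14 Å, is shorter than C1-S3, 2.48 Å, and at the transition state of the propyl member, C9-S3 is less advanced than C1-S3. For the other member of the pair, C9-S3 at the transition state of the trimethylsiloxy member, 2.05 Å, is shorter than C1-S3, 2.43 Å, and C1-S3 is further along than C9-S3 at the transition state of the trimethylsiloxy member. Along the path, the transition state is central in both members.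

Each step ends in sulfur dioxide and a diene that carries the group from C5. For these separate products, the reaction energy in electronic energy between the separate, relaxed molecules of the two sides at ωB97M-V/def2-TZVP//B3LYP-D3(BJ)/def2-SVP in the gas phase for the propyl member, 19.2 kcal/mol, is higher than that for the trimethylsiloxy member, 16.6 kcal/mol.

Now the charges on the reacting atoms at the two saddle points. Sulfur, the atom parting from both carbons, carries 1.50 e on S3 at the transition state of the propyl member and 1.52 e on S3 at the transition state of the trimethylsiloxy member. At the carbon two bonds from the changed group, the charge on C1 at the transition state of the trimethylsiloxy member, -0.12 e, and that at the transition state of the propyl member, -0.12 e, are about the same. At C9, the atom next to that group, the charge on C9 at the transition state of the propyl member, -0.37 e, is more positive than that at the transition state of the trimethylsiloxy member, -0.41 e.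

Does the charge on C9 go along with the barrier here?

In this pair the lower barrier in electronic energy above the reactant at its lowest located minimum at ωB97M-V/def2-TZVP//B3LYP-D3(BJ)/def2-SVP in the gas phase goes with the more negative charge on C9 at the transition state.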